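Question: for the fragmentation of `[H]/N=[CH:1]\[C:8](O)=[C:9](\C)[O:2]C` into `[H]/N=[CH:1]\[O:2]C` and `C[C:9]#[C:8]O`, how high is the barrier, how long are C1-O2 and C8-C1 at the saddle point, and where on the path does the saddle point lie?

The forecaster thought at once of a shift of the methoxy oxygen across a carbon framework through a small ring. The labelled reaction is `[H]/N=[CH:1]\[C:8](O)=[C:9](\C)[O:2]C>>[H]/N=[CH:1]\[O:2]C.C[C:9]#[C:8]O`. In the reactant the imine carbon C1 is joined to C8, which bears the hydroxy group. C8 is doubly bonded to C9, which bears a methyl group and the methoxy oxygen O2. To reach the products, C1-O2 forms, C8-C1 breaks and C9-O2 breaks. The atoms C1, C8, C9 and O2 make up a ring of four atoms at the transition state.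

The forecaster reasoned that a shift of this kind through such a ring is disfavoured by its orbitals. It reasoned that the ring leaves the alkoxy group no alternative way round, so the forecaster expected a high climb whatever the substituents. The forecaster thought that the hydroxy group, the methyl group and the imine nitrogen could take only a little off that climb. The forecaster argued that the products give up the conjugation of the reactant, and it expected a costly step for that reason. From that cost the forecaster inferred a saddle point that should look like the products. The new bond from C1 to O2 was expected to be already fairly short there. The bond from C8 to C1 was expected to be considerably stretched there.

Now the calculation, geometry at the head. The bond to be made comes into view as C1-O2 measuring 1.57 Å at the transition state, against C1-O2 measuring 1.33 Å at the product end of the path. On this distance, the blind forecast of 1.90 Å for C1-O2 at the transition state came out 0.33 Å too long. The carbon-carbon bond that has to go starts as C8-C1 measuring 1.47 Å at the reactant end of the path, and the optimised saddle point has C8-C1 measuring 1.61 Å at the transition state. The forecast of 2.12 Å for C8-C1 came out 0.51 Å too long. The third bond of the ring, the one that ties the methoxy oxygen to C9, is found as C9-O2 measuring 1.36 Å at the reactant end of the path and as C9-O2 measuring 2.07 Å at the transition state.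

How far has each bond come in terms of electrons? A convention is needed here: the charges are IAO charges and the bond orders are of Wiberg's kind, in the IAO basis, at B3LYP-D3(BJ)/def2-SVP. The ring at the saddle point carries a C1-O2 bond order of 0.69 at the transition state and a C8-C1 bond order of 0.74. Beside these stand a C9-O2 bond order of 0.29 and a C8-C9 bond order of 1.89. For the two bonds that are given up, the bond order of C9-O2 at the transition state, 0.29, is smaller than that of C8-C1, 0.74. Expressed as progress, C1-O2 has covered 61% of the way to its product bond order at the transition state, and C8-C1 has covered 31% of the way to its product bond order. For the carbon-oxygen bond at C9, C9-O2 has covered 72% of the way to its product bond order. As for the sequence of the two, along the path C9-O2 changes before C8-C1. The course as a whole is simple: the path runs in one stage, with a synchronicity of 0.78 at the transition state.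

The migrating oxygen and its two carbon partners can also be followed by charge. O2 bears a charge of -0.33 e on O2 at the reactant end of the path and then a charge of -0.39 e on O2 at the transition state. C1, the atom that receives it, has a charge of 0.01 e on C1 at the reactant end of the path and a charge of 0.17 e on C1 at the transition state. C9, the atom that it leaves, has a charge of 0.19 e on C9 at the reactant end of the path and a charge of 0.08 e on C9 at the transition state.

Where, then, does the saddle point lie? On average the three forming and breaking bonds stand at 55% of their change in bond order. Regarding its place on the path, the blind forecast that the transition state would be late does not hold: the transition state is central.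

What remains is the energy. The convention: unless something else is named, an energy here is an electronic energy at ωB97M-V/def2-TZVP on geometries from B3LYP-D3(BJ)/def2-SVP in the gas phase, and a barrier is counted from the minimum at the reactant end of the path. Between reactant and products the calculation finds a reaction energy in electronic energy between the minima at the two ends of the path at ωB97M-V/def2-TZVP//B3LYP-D3(BJ)/def2-SVP in the gas phase that comes to 26.0 kcal/mol. The climb to the four-atom ring comes out as a barrier of 89.7 kcal/mol in electronic energy above the minimum at the reactant end of the path at ωB97M-V/def2-TZVP//B3LYP-D3(BJ)/def2-SVP in the gas phase. Set against this number, the blind forecast of 56.0 kcal/mol for the barrier in electronic energy above the minimum at the reactant end of the path at ωB97M-V/def2-TZVP//B3LYP-D3(BJ)/def2-SVP in the gas phase came out 33.7 kcal/mol too low.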